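The bonds to be made and broken carry their atom labels in `C[CH:5](C)[CH3:2].NO[N:3]=[CH2:4]>>C[C:5](C)=[CH2:2].NO[NH:3][CH3:4]`. What changes in this step is this: a carbon-hydrogen bond forms, a hydrogen-nitrogen bond forms, two carbon-hydrogen bonds break, a carbon-carbon single bond becomes a double bond and a carbon-nitrogen double bond becomes a single bond; the class of this step holds steps that start from two molecules, taken from a public data set and computed anew, that share one pattern of such changes with it. Membership goes by the changing bonds and by which of them share an atom, not by what else the molecules bear; the largest member has 9 non-hydrogen atoms. The hydrocarbon `C[CH:5](C)[CH3:2]` is isobutane: its central carbon, C5, bears one hydrogen, H5, two unlabelled methyl groups and a third methyl carbon, C2, which holds H2 among its three hydrogens. The second molecule, `[CH2:4]=[N:3]ON`, is a chain of four non-hydrogen atoms: the methylene end C4 is doubly bonded to N3, N3 is bonded to an oxygen, and that oxygen carries an amino group. The two hydrogens of the alkane stand on neighbouring carbons, and the two atoms that take them up are the ends of the carbon-nitrogen double bond. C5-H5 breaks and H5-N3 forms; C2-H2 breaks and H2-C4 forms. In the same step C5-C2 rises to a double bond and C4-N3 drops to a single bond. At the saddle point the reacting atoms form a ring of six atoms: C5, H5, N3, C4, H2 and C2. The products are isobutene, `[CH2:2]=[C:5](C)C`, whose new double bond joins C5, with its two methyl groups, to the methylene end C2, and `[CH3:4][NH:3]ON`, in which N3 now bears the former H5 and C4 bears the former H2 as its third hydrogen. Measured from the separated molecules, the two barriers share one level, B3LYP-D3(BJ)/def2-SVP, which also gave geometries and harmonic frequencies; each gas counts as ideal, 1 atm, 298.15 K; in this class two molecules meet at the saddle point. To reach a free energy of activation the electronic barrier is corrected for zero-point energy, for thermal enthalpy and, through minus the temperature times its change, for entropy. This step's barrier: 44.6 kcal/mol in electronic energy, 52.7 kcal/mol in free energy; the correction is +8.1 kcal/mol. +12.2 kcal/mol is the entropy term by itself: where two molecules moved and turned freely, one unit does so at the saddle point, and the rest has become vibration. Among 43 steps of this class the correction runs from +7.4 kcal/mol to +9.4 kcal/mol in four cases of five, with +8.6 kcal/mol as its median; the step told here lies inside that range. Adding 8.6 kcal/mol to the electronic barrier of each of these steps gave the one in free energy to within 1.2 kcal/mol in at least four cases in five: the margin to keep. The rule's answer for this step is 53.2 kcal/mol, the calculated barrier 52.7 kcal/mol; they part by 0.5 kcal/mol: inside the margin. This step's electronic barrier is better taken from ωB97M-V/def2-TZVP, which on the same geometries gives 54.3 kcal/mol.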